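Which bonds have to be made and broken, by atom label, in `C[S@@:1](=[O:7])[CH2:8][CH2:9]C#N>>C[S:1][OH:7].N#C[CH:9]=[CH2:8]`? H9-O7 forms, H9-C9 breaks and C8-S1 breaks.

The step drawn here, read from left to right, is a sulfoxide syn elimination.

What is the molecule on the left? It is the sulfoxide `C[S@@:1](=[O:7])[CH2:8][CH2:9]C#N`. S1 carries a methyl group, O7 and the methylene carbon C8, and its configuration is drawn. C8 is bonded to C9, which carries the cyano group and two hydrogens, one of them H9.

What stands on the right? One molecule is the sulfenic acid `C[S:1][OH:7]`. There S1 has two neighbours, the methyl carbon and O7, and no drawn configuration; O7 carries the former H9, and the sulfur-oxygen bond is drawn single, where the left side draws it double.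

And the other molecule? It is acrylonitrile, `[CH2:8]=[CH:9]C#N`. C9-C8 rises to a double bond, with C8 a methylene end and C9 carrying the cyano group and one hydrogen.

The energies are electronic, in the gas phase; by reaction energy is meant the difference between the separate, relaxed molecules of the two sides; one set of geometries, optimised at B3LYP-D3(BJ)/def2-SVP, serves both levels.

This step's reaction energy reads 5.4 kcal/mol at B3LYP/def2-SVP and 11.5 kcal/mol at B3LYP-D3(BJ)/def2-SVP; that is a shift of +6.1 kcal/mol.

In this class, with 87 steps counted, the same change of level shifts the reaction energy by +7.5 kcal/mol in the median, by +6.2 kcal/mol to +11.4 kcal/mol in eight of ten; this step, not one of those counted, lies under that span.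

Given a further step of the class, the reaction energy at B3LYP-D3(BJ)/def2-SVP is estimated as the one at B3LYP/def2-SVP plus 7.5 kcal/mol, with a margin of 3.9 kcal/mol (how far that span reaches from its median); it is the shift's spread that the margin measures: how near either level comes to the true value is another matter.

For this step the rule yields 5.4 kcal/mol plus 7.5 kcal/mol, that is 12.9 kcal/mol, where B3LYP-D3(BJ)/def2-SVP gives 11.5 kcal/mol; the two values lie 1.4 kcal/mol apart, inside the margin; since the margin is the span's longer side, a step beyond the end nearer the median can still lie inside it.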